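`N[c:3]1[nH][cH:7][c:5](O)[cH:9]1`

The bonds to sort out on this step are C3-C7, C5-C7, C5-C9 and C3-C9, and they belong to this reaction: `N[c:3]1[nH][cH:7][c:5](O)[cH:9]1>>N[C@:3]12N[C@H:7]1[C:5](O)=[CH:9]2`. What is called its class here: steps of two public data sets, computed anew, whose bonds form, break and change in order between the same elements and in the same pattern as this one's.

The starting material, `N[c:3]1[cH:9][c:5](O)[cH:7][nH]1`, is a pyrrole with five ring atoms: the ring nitrogen with its hydrogen, then C3, C9, C5 and C7 in turn around the ring. C3 is bonded to the ring nitrogen and carries an amino group. C7 is the other carbon on that nitrogen and carries a hydrogen. C5 carries a hydroxyl group, and C9, between C3 and C5, carries a hydrogen. Written with alternating bonds, the ring has its two double bonds at C3-C9 and C5-C7, and a single bond at C5-C9. C3 and C7 share the ring nitrogen as a neighbour and have no bond to each other.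

Reading across to the product, C3-C7 forms. C3-C9 drops to a single bond. C5-C7 drops to a single bond. C5-C9 rises to a double bond. No atom leaves and no hydrogen moves, so the step is an isomerisation.

The product, `N[C@@:3]12[CH:9]=[C:5](O)[C@@H:7]1N2`, has a three-membered ring of the ring nitrogen, C3 and C7, fused along the new bond to a four-membered ring of C3, C7, C5 and C9. C3 now bears four single bonds: to the amino group, the ring nitrogen, C7 and C9. C7 keeps its hydrogen, and the hydroxyl group on C5 stands on the new double bond.

Gas phase, electronic energies, barriers from the minimum at the reactant end of the path; the geometries come from B3LYP-D3(BJ)/def2-SVP. -1.1 kcal/mol: by so much this step's barrier moves from M06-2X/def2-TZVP, 83.2 kcal/mol, to ωB97M-V/def2-TZVP, 82.1 kcal/mol. Its class, 60 steps computed alike, has a median of -1.2 kcal/mol for that change, with eight of ten from -1.9 kcal/mol to -0.7 kcal/mol: this step lies inside that span. What to allow for on a next step of this class computed alike: 0.7 kcal/mol around the barrier at M06-2X/def2-TZVP with the class's median added, as in eight of ten or more of these steps. On this step itself 83.2 kcal/mol with the median added gives 82.0 kcal/mol, 0.1 kcal/mol from the 82.1 kcal/mol at ωB97M-V/def2-TZVP: within that allowance; with nothing added the two barriers lie 1.1 kcal/mol apart; this step is itself among the 60 steps counted.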